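Problem. Take the step `C/[CH:3]=[CH:9]\O.[H]/N=[C:1](/C)[N:6](C)O>>[H]/N=[C:1](/C)[CH:3](C)[CH:9](O)[N:6](C)O`, in which the enol `C/C=C\O` and the amidine-type partner `[H]/N=C(/C)N(C)O` give one molecule, `[H]/N=C(/C)C(C)C(O)N(C)O`. How high is the barrier, and what is the reaction energy? The saddle point and the energies are the RGD1 data set's: electronic energies at B3LYP-D3/TZVP in the gas phase, each side as the set optimised it, each molecule on its own. The set assigned the saddle point to this reaction with a trained classifier and reports no path followed from it at a DFT level. Bond orders (Wiberg, IAO basis) and IAO charges are ours, at B3LYP-D3(BJ)/def2-SVP on the set's geometries.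

Solution. The drawn structures settle which bonds change. C1 is the imine carbon of one reactant and bears N6, the nitrogen with a methyl and a hydroxyl group. C3 and C9 are the two alkene carbons of the other reactant, and C9 bears the hydroxyl group. In the product C1 is bonded to C3 and N6 to C9, so C1-C3 forms, N6-C9 forms and N6-C1 breaks, while C9-C3 drops to a single bond. At the saddle point the four reacting atoms form a ring of four atoms.

How high should such a barrier be? The forecaster reasoned that a four-membered cyclic arrangement has no favourable orbital overlap. It also expected a cost for giving up the conjugation of N6 with the imine carbon. The forecaster thought that the polarity of the partners would ease the step, with C3 as the nucleophilic carbon and C1 as the electrophilic one. For the geometry, the forecaster pictured C1 as close to tetrahedral, so that C1-C3 should be largely made. It reasoned that N6-C1 should be clearly stretched, since N6 was thought to be moving over to C9.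

For this case the calculation finds a barrier of 52.8 kcal/mol above the separate reactants. On this height, the blind forecast of 60.0 kcal/mol for the barrier came out 7.2 kcal/mol too high. The product side stands at a reaction energy of -17.4 kcal/mol. The way back has a 70.2 kcal/mol reverse barrier above the product.

The optimised saddle point shows 2.11 Å for C1-C3 and 1.83 Å for N6-C9 and 1.61 Å for N6-C1 at the transition state. The forecast of 1.62 Å for C1-C3 came out 0.49 Å too short. As to the breaking bond, the forecast of 1.95 Å for N6-C1 came out 0.34 Å too long. How far has each bond changed there? In bond order, C1-C3 stands at 40% of its change in bond order, N6-C9 stands at 53% of its change in bond order, and N6-C1 stands at 33% of its change in bond order.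

Answer: a barrier of 52.8 kcal/mol above the separate reactants at B3LYP-D3/TZVP; a reaction energy of -17.4 kcal/mol at B3LYP-D3/TZVP.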